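I start with what is drawn. The dipole `C[N-:6][N+:9]#[C:2]C(F)(F)F` runs from N6, which bears a methyl group and a formal negative charge, through the positively charged N9 to C2, which bears the trifluoromethyl group. The alkene `[CH2:1]=[CH:7]OC(C)=O` has an acetoxy group on C7, and C1 is a plain methylene end. The product `CC(=O)O[C@H:7]1[CH2:1][C:2](C(F)(F)F)=[N:9][N:6]1C` is a ring with five members. To get there, C2-C1 forms and N6-C7 forms. The reacting atoms make a ring of five atoms at the saddle point.

What would one expect from the drawings alone? The forecaster reasoned that the trifluoromethyl group pulls the orbitals of the dipole down. It reasoned that the ester oxygen pushes those of the alkene up, and that the gap between them should shrink. Against this, the forecaster thought that the carbon with the ester is harder to reach, and that the dipole should pay for giving up its linear conjugation. For the reaction energy, the forecaster argued that two pi bonds, one of a charge-separated dipole and one of the alkene, are traded for two sigma bonds. It expected a strong drive from that, and it expected the vanishing charge separation to add to it. The forecaster thought that the oxygen's lost conjugation with the alkene would take a little back.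

Now I need an energy, and a convention comes with it: energies are given in electronic energy at ωB97M-V/def2-TZVP//B3LYP-D3(BJ)/def2-SVP in the gas phase, unless something else is named, and a barrier is counted from the separated molecules. For the climb to the saddle point the calculation gives a 5.1 kcal/mol barrier in electronic energy above the separated molecules at ωB97M-V/def2-TZVP//B3LYP-D3(BJ)/def2-SVP in the gas phase. The blind forecast of 12.0 kcal/mol for the barrier in electronic energy above the separated molecules at ωB97M-V/def2-TZVP//B3LYP-D3(BJ)/def2-SVP in the gas phase lies 6.9 kcal/mol over the calculated value. For the whole step I find a reaction energy of -79.0 kcal/mol in electronic energy between the separate, relaxed molecules of the two sides at ωB97M-V/def2-TZVP//B3LYP-D3(BJ)/def2-SVP in the gas phase. On that quantity, the blind forecast of -45.0 kcal/mol for the reaction energy in electronic energy between the separate, relaxed molecules of the two sides at ωB97M-V/def2-TZVP//B3LYP-D3(BJ)/def2-SVP in the gas phase lies 34.0 kcal/mol over the calculated value.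

From where do I count? The two partners can form a complex on the way in. From that zero the same saddle point shows a 10.8 kcal/mol barrier in electronic energy above the complex of the two partners at ωB97M-V/def2-TZVP//B3LYP-D3(BJ)/def2-SVP in the gas phase. At the level of the geometry itself, counted from the complex of the two partners the barrier in electronic energy at B3LYP-D3(BJ)/def2-SVP in the gas phase is 8.2 kcal/mol higher than counted from the separated molecules. The depth of the complex is no sharp number here: in a double-zeta basis close partners borrow each other's basis functions, and that lowers both the complex and the transition state by a few kcal/mol against the separated molecules.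

Next I keep the geometries and change the level. Side by side, the barrier in electronic energy above the separated molecules in the gas phase, always with the saddle point and the minima on both sides as optimised at B3LYP-D3(BJ)/def2-SVP, comes to -0.2 kcal/mol at B3LYP-D3(BJ)/def2-SVP, -0.8 kcal/mol at B3LYP-D3(BJ)/6-31G(d), -0.1 kcal/mol at PBE0-D3(BJ)/def2-SVP, 4.2 kcal/mol at ωB97X-D/6-311+G(d,p) and 5.1 kcal/mol at ωB97M-V/def2-TZVP. I go through the shifts one at a time. Going from B3LYP-D3(BJ)/def2-SVP to B3LYP-D3(BJ)/6-31G(d)//B3LYP-D3(BJ)/def2-SVP, in electronic energy in the gas phase, moves the barrier, counted from the separated molecules, by 0.6 kcal/mol, which counts as about the same. Going from B3LYP-D3(BJ)/def2-SVP to PBE0-D3(BJ)/def2-SVP//B3LYP-D3(BJ)/def2-SVP, in electronic energy in the gas phase, moves the barrier, counted from the separated molecules, by 0.1 kcal/mol, which counts as about the same. For the remaining comparison, going from B3LYP-D3(BJ)/def2-SVP to ωB97X-D/6-311+G(d,p)//B3LYP-D3(BJ)/def2-SVP, in electronic energy in the gas phase, raises the barrier, counted from the separated molecules, by 4.4 kcal/mol.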